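`CC(=O)OC[S@@:2](=O)[O:1][CH2:8][CH:3]=[CH2:6]`

We have two bonds to settle on this board: C6-S2 forms and C8-O1 breaks, in `CC(=O)OC[S@@:2](=O)[O:1][CH2:8][CH:3]=[CH2:6]>>CC(=O)OC[S@:2](=O)([CH2:6][CH:3]=[CH2:8])=[O:1]`. Let us walk along the drawn atoms. On the left, O1 links S2 to the methylene carbon C8, and C3 and C6 carry the carbon-carbon double bond at the far end of the allyl unit. S2 also holds a second oxygen and the carbon arm with the ester group. On the right, the allyl unit hangs from S2 through C6, the other end of the chain. C3-C8 rises to a double bond, C6-C3 drops to a single bond, and O1-S2 rises to a double bond. S2, O1, C8, C3 and C6 are the reacting atoms, and at the transition state they form a ring of five atoms.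

As drawn, from left to right, this step is a [2,3] rearrangement of an allyl sulfinate to an allyl sulfone.

What do we write down when a colleague asks for the barrier of this saddle point? How high is it in bare electronic energy, what becomes of that number as we pass from one kind of energy to the next, and where does the step end?

Let us fix our convention. For what comes, energies are given in electronic energy at ωB97M-V/def2-TZVP//B3LYP-D3(BJ)/def2-SVP in the gas phase, unless something else is named, and a barrier is counted from the reactant at its lowest located minimum.

The saddle point carries a 34.5 kcal/mol barrier above the reactant at its lowest located minimum, in electronic energy at ωB97M-V/def2-TZVP//B3LYP-D3(BJ)/def2-SVP in the gas phase.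

Our next entry is the zero-point energy, and the board now reads a 33.4 kcal/mol barrier above the reactant at its lowest located minimum, in electronic energy with zero-point energy at ωB97M-V/def2-TZVP//B3LYP-D3(BJ)/def2-SVP in the gas phase. As a shift on the geometry side, the barrier, counted from the reactant at its lowest located minimum, falls by 1.1 kcal/mol when electronic energy with zero-point energy takes the place of electronic energy at B3LYP-D3(BJ)/def2-SVP in the gas phase.

Enthalpy comes next, with a 33.1 kcal/mol barrier above the reactant at its lowest located minimum, in enthalpy at ωB97M-V/def2-TZVP//B3LYP-D3(BJ)/def2-SVP in the gas phase. In the same way, the barrier, counted from the reactant at its lowest located minimum, falls by 1.4 kcal/mol when enthalpy takes the place of electronic energy at B3LYP-D3(BJ)/def2-SVP in the gas phase.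

Then we write the free energy, and the calculation places a 34.2 kcal/mol barrier above the reactant at its lowest located minimum, in free energy (harmonic, 1 atm) at ωB97M-V/def2-TZVP//B3LYP-D3(BJ)/def2-SVP in the gas phase. Stated as a shift, the barrier, counted from the reactant at its lowest located minimum, moves by 0.3 kcal/mol, which counts as about the same, when free energy (harmonic, 1 atm) takes the place of electronic energy at B3LYP-D3(BJ)/def2-SVP in the gas phase.

Now we change how the soft vibrations are handled. The treatment of low modes after Grimme gives each vibration an entropy between that of a harmonic oscillator and that of a free rotor, closer to the rotor the softer the vibration, while zero-point energy and enthalpy stay harmonic.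

With that treatment we write a 33.9 kcal/mol barrier above the reactant at its lowest located minimum, in free energy (low modes after Grimme, 1 atm) at ωB97M-V/def2-TZVP//B3LYP-D3(BJ)/def2-SVP in the gas phase. Once again as a shift, the barrier, counted from the reactant at its lowest located minimum, moves by 0.6 kcal/mol, which counts as about the same, when free energy (low modes after Grimme, 1 atm) takes the place of electronic energy at B3LYP-D3(BJ)/def2-SVP in the gas phase.

The standard state is the last thing we vary on this board. We note a 34.2 kcal/mol barrier above the reactant at its lowest located minimum, in free energy (harmonic, 1 M) at ωB97M-V/def2-TZVP//B3LYP-D3(BJ)/def2-SVP in the gas phase. Beside it we note a 33.9 kcal/mol barrier above the reactant at its lowest located minimum, in free energy (low modes after Grimme, 1 M) at ωB97M-V/def2-TZVP//B3LYP-D3(BJ)/def2-SVP in the gas phase.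

Where does the step lead?

The calculation finds a -11.5 kcal/mol reaction energy between the minima at the two ends of the path, in electronic energy at ωB97M-V/def2-TZVP//B3LYP-D3(BJ)/def2-SVP in the gas phase.

We also have a 2.5 kcal/mol reaction energy between the minima at the two ends of the path, in electronic energy at B3LYP-D3(BJ)/def2-SVP in the gas phase.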